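`CC1(C)Cc2nc(NC3CCCC3)c(Br)cc2[C:6](=[O:8])C1.[FeH2:5]<-1<-2(<-[C-]#[O+])<-[P:4](CC[NH:7]1CC[P:1]2(C)C)(C)C`

Both sides of this step keep the pyridine ring with its bromine and its cyclopentylamino group, the fused carbon ring with its methyl groups, the bond N7-H7 and the bond Fe5-H5a, and from that fixed frame we can take your question of what actually moves. Look at the step first: `CC1(C)Cc2nc(NC3CCCC3)c(Br)cc2[C:6](=[O:8])C1.[FeH2:5]<-1<-2(<-[C-]#[O+])<-[P:4](CC[NH:7]1CC[P:1]2(C)C)(C)C>>CC1(C)Cc2nc(NC3CCCC3)c(Br)cc2[C@@H:6]([O-:8])C1.[FeH+:5]<-1<-2(<-[C-]#[O+])<-[P:4](C)(C)CC[NH:7]1CC[P:1]2(C)C`

The step is the shift of a hydride from a pincer complex of iron to a carbonyl group, as far as the ion pair. In the starting complex Fe5 bears carbon monoxide and an amine pincer with two dimethylphosphino arms. The neural network potential OrbMol v2 gave both energies and geometries. The arms reach Fe5 through P1 and P4, with N7 in the backbone that joins them, and H5a and H5b are the hydrides on the metal. C6 is the ketone carbon of the fused ring, bonded directly to the pyridine ring, and O8 is its oxygen. As the drawing has it, C6-H5b forms, and Fe5-H5b breaks.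

The drawing leaves three things open. Which spin state does the iron carry? Does H5b really part from Fe5 at the end? What holds O8 once it carries the charge?

Take the spin first: the complex was taken as a singlet throughout. Now walk the three points. At the start the two drawn molecules form one complex. Follow the moving hydride next: at the saddle point C6-H5b measures 1.58 Å, and Fe5-H5b comes to 1.63 Å at the transition state. Then look at the carbonyl group: O8-C6 stands at 1.26 Å in the transition structure, and O8···H7 comes to 1.82 Å at the saddle. For the amine, N7-H7 is 1.03 Å in the transition state. The metal's other contacts come next: at the saddle point Fe5-N7 comes to 2.07 Å, and Fe5-P1 is 2.18 Å at the saddle point. Fe5-P4 stands at 2.20 Å at the saddle point, and at the transition state Fe5-H5a reads 1.55 Å. The step ends at an ion pair, in which O8 is held by H7 on N7. At the end H5b still bridges to Fe5, though no bond is drawn. Bond lengths at the start and the end are left out, as too few were checked.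

How high is the climb, then? OrbMol v2 imitates ωB97M-V/def2-TZVPD; a small network taught at this level on like steps corrected its electronic energies. Zero-point energy is missing from the electronic energies, and a hydrogen moves in this step. Gas-phase electronic energy is meant, measured from the first minimum. The climb reaches a saddle point 9.3 kcal/mol above the start. The start is one located arrangement of the partners, in one conformer, which need not be the lowest. The step ends 6.8 kcal/mol above its start, which leaves a return barrier of 2.5 kcal/mol. In one direction, forward or back, the barrier lies near the error of the method. Just this one step of the cycle was computed.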